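`C[c:5]1[n:4][n:1](-c2cccc(F)c2)[c:3](=O)[o:9]1`

Start with the bonds to be broken, C5-O9 and N1-C3, and find them in the reaction as drawn: `C[c:5]1[n:4][n:1](-c2cccc(F)c2)[c:3](=O)[o:9]1>>C[C:5]#[N+:4][N-:1]c1cccc(F)c1.O=[C:3]=[O:9]`. The step drawn here, read from left to right, is a loss of carbon dioxide from a 1,3,4-oxadiazol-2(3H)-one to a nitrile imine. What has to be made? No bond is drawn as new. What do you have on the left? A ring of five atoms, which you walk as C5, N4, N1, C3, O9. C5 carries a methyl group and is double-bonded to N4 in the drawing. N1 carries a phenyl ring with fluorine in the meta position, and C3 carries a carbonyl oxygen. What do you get on the right? Two molecules. Breaking C5-O9 and N1-C3 cuts the ring into two fragments. The fragment holding C3, O9 and the carbonyl oxygen is carbon dioxide, in which C3-O9 rises to a double bond. The fragment holding C5, N4 and N1 is the open chain of the nitrile imine, with a triple bond C5-N4, a formal positive charge on N4 and a formal negative charge on N1. A barrier is counted from the reactant at its lowest located minimum; the structures are the gas-phase ones throughout, and a solvent model is laid on them in single-point calculations; barriers are told in electronic energy, at B3LYP-D3(BJ)/def2-SVP. For this step the calculation gives a barrier of 49.8 kcal/mol in a conductor-like polarizable continuum model of acetonitrile and of 50.0 kcal/mol in the SMD (solvation model based on density) continuum model of acetonitrile: the change of model shifts the barrier by +0.2 kcal/mol. Looking at all 111 counted steps of this class, the shifts centre on a median of +0.5 kcal/mol, with eight of ten inside +0.2 kcal/mol to +0.8 kcal/mol; this step, itself counted, lies at the lower edge of that span. Should a further step of the class come up, its barrier in the conductor-like model of acetonitrile plus 0.5 kcal/mol stands for the one in the SMD model of acetonitrile, in most cases within 0.3 kcal/mol, the span's greatest distance from the median; the margin takes up the spread of the shift: how near a continuum model comes to a real solvent is another matter; the margin of this class is larger than half of its median shift (0.3 kcal/mol against 0.5 kcal/mol): in eight of ten counted steps the barrier shifts the same way, by +0.2 kcal/mol at one end and +0.8 kcal/mol at the other. For the step at hand, 49.8 kcal/mol plus 0.5 kcal/mol gives 50.3 kcal/mol; the calculation in the SMD model of acetonitrile gives 50.0 kcal/mol, a distance of 0.3 kcal/mol, inside the margin; without the 0.5 kcal/mol of the rule the gap is 0.2 kcal/mol, the smaller of the two: here the 0.5 kcal/mol takes the estimate further off.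

How often such an estimate holds was counted on some computed cases of the class; for further cases it may hold less often.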